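`COC(=O)[N-:2]/[N+:4](C)=[N:6]/C.c1csc([C:1]#[CH:5])c1`

You have two new bonds to make, N6-C5 and N2-C1, and you can read both from the reaction as drawn: `COC(=O)[N-:2]/[N+:4](C)=[N:6]/C.c1csc([C:1]#[CH:5])c1>>COC(=O)[N:2]1[N:4](C)[N:6](C)[CH:5]=[C:1]1c1cccs1`. As drawn, from left to right, this step is a 1,3-dipolar cycloaddition of an azimine to an alkyne. Nothing has to break outright, so what else changes? Two multiple bonds each give up one bond: N6-N4 drops to a single bond, and C5-C1, a triple bond in the alkyne, becomes a double bond.

Now, what do you start from? The azimine is an open chain of three nitrogens, N2, N4 and N6. N2 carries the formal negative charge and a methyl ester group, attached through the carbonyl carbon. N4, in the middle, carries the formal positive charge and a methyl group. N6, at the other end, carries a methyl group and is double-bonded to N4.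

And the alkyne? It is a thiophene with an ethynyl group on a ring carbon next to sulfur. C1 is the alkyne carbon bound to that ring carbon, and C5 is the terminal carbon, with one hydrogen.

Which end meets which? The methyl-bearing N6 meets the hydrogen-bearing C5, and the ester-bearing N2 meets the thienyl-bearing C1. What do you get? A neutral five-membered ring of N2, N4, N6, C5 and C1, in which N2 bears the ester group, N4 and N6 a methyl group each, C5 its hydrogen and C1 the thienyl group.

The geometries come from B3LYP-D3(BJ)/def2-SVP; the barriers, electronic energies in the gas phase, count from the separated molecules. This step's barrier reads 15.9 kcal/mol at B3LYP/def2-SVP and 5.1 kcal/mol at B3LYP-D3(BJ)/def2-SVP, a move by -10.8 kcal/mol. In its class, 255 steps computed alike, the same change comes to -8.8 kcal/mol in the median and to between -10.2 kcal/mol and -7.4 kcal/mol in eight of ten: this step lies under the lower end of that span. What to allow for on a next step of this class computed alike: 1.4 kcal/mol around the barrier at B3LYP/def2-SVP with the class's median added, as in eight of ten or more of these steps. This step's own sum, 7.1 kcal/mol, misses its barrier at B3LYP-D3(BJ)/def2-SVP by 2.0 kcal/mol: more than the allowance. On the same geometries the more reliable ωB97M-V/def2-TZVP gives this step a barrier of 13.9 kcal/mol.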